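How high is the barrier of this step, and how close does a forecast made from the structures alone come?

Begin with what the forecaster could see, and what not. It saw the drawn structures, the bonds that change and what was asked. It saw no number from the calculation. Here is the step as drawn: `C(c1cccc(OC(F)(F)F)c1)n1c2ccc(C#N)cc2cc1C(NC[CH2:2][C:8](C(F)(F)F)(C(F)(F)F)[O:4][C:3](=[O:1])C)=O>>[OH:1][C:3](=[O:4])C.C(=O)(NC[CH:2]=[C:8](C(F)(F)F)C(F)(F)F)c1n(c2ccc(cc2c1)C#N)Cc1cccc(OC(F)(F)F)c1`.

The reaction is a loss of acetic acid from an acetate.

Read the reactant slowly. The acetate oxygen O4 joins C3 to C8, and C8 also bears two trifluoromethyl groups. C2 is the neighbouring carbon. It carries H2 and links through a further methylene to the amide nitrogen. The amide carbonyl sits on an indole ring with a cyano group, and the indole nitrogen bears a benzyl group with a trifluoromethoxy substituent. As drawn, O1-H2 forms, and O4-C8 and C2-H2 break. C3-O1 becomes a single bond, C3-O4 becomes a double bond and C8-C2 becomes a double bond.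

Now follow the forecaster's thinking. The forecaster reasoned that no base would assist in the gas phase. It expected positive charge to gather on C8 as O4-C8 stretched. It argued that the two trifluoromethyl groups would oppose that charge. Breaking O4-C8 should therefore be harder than at a plain tertiary carbon or even a primary one. The same groups should acidify H2 and give some of that cost back. The forecaster concluded that the barrier should stand above that of a simple ethyl ester. It reasoned that the penalty on positive charge should give C2 more carbanion character. H2 should then sit closer to O1 than to C2. It guessed one figure for the barrier and one each for O1-H2 and C2-H2.

Now for what the calculation gives.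

Behind both energies and geometries stands OrbMol v2 (a neural network potential). The potential was built to copy ωB97M-V/def2-TZVPD. Electronic energies were corrected by a small network taught on like steps at the potential's target DFT level. Gas-phase electronic energy is meant, counted from the reactant-side minimum.

Setting the two sides of the step against each other, the calculation returns a reaction energy of 5.2 kcal/mol between the path's two minima, where the products lie together as one complex. The climb to the transition state comes out as a barrier of 50.7 kcal/mol. The blind guess of 56.0 kcal/mol for the barrier was 5.3 kcal/mol too high. The path began from one initial conformer.

Next, the geometry, beginning with the bond to the acetate oxygen. The reactant shows O4-C8 measuring 1.43 Å at the path's reactant end, and the transition state shows O4-C8 measuring 1.90 Å at the transition state. Bond orders are of Wiberg's kind, from GFN2-xTB. The saddle point has a bond order of 0.40 for O4-C8 at the transition state, a bond order of 0.40 for O1-H2 and a bond order of 0.40 for C2-H2. For the bonds around C3 and for C8-C2, it has a bond order of 1.44 for C3-O1, a bond order of 1.41 for C3-O4 and a bond order of 1.35 for C8-C2.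

Now the hydrogen, between its two partners. The reactant shows C2-H2 of length 1.09 Å at the start of the path, and the transition state shows C2-H2 measuring 1.33 Å in the transition state. The forecast of 1.40 Å for C2-H2 ended up 0.07 Å too long. On the oxygen side, the product shows O1-H2 at 0.97 Å at the path's product end, and the transition state shows O1-H2 of length 1.27 Å in the transition state. The guess of 1.22 Å for O1-H2 was 0.05 Å too short. Zero-point energy is left out of the electronic energies, and a hydrogen moves in this step.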